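`N#CC[N:3]=[N+:7]=[N-:4].CC(=O)[C:8](C)=[CH2:6]>>CC(=O)[C@:8]1(C)[N:4]=[N:7][N:3](CC#N)[CH2:6]1`

`N#CC[N:3]=[N+:7]=[N-:4].C[C:8](C)=[CH2:6]>>C[C:8]1(C)[N:4]=[N:7][N:3](CC#N)[CH2:6]1`

The two reactions shown share their class: either one, taken from left to right as drawn, is a 1,3-dipolar cycloaddition of an azide to an alkene.

Both members start from the same azide, whose N3 carries a cyanomethyl group and whose chain of three nitrogen atoms runs N3, N7, N4, with a formal positive charge on N7 and a formal negative charge on N4. The left-hand side of each member pairs this azide with an alkene whose double bond joins the methylene carbon C6 to the disubstituted carbon C8, and one of the two groups on C8 is a methyl group in both. On the right-hand side of each member stands one neutral molecule with a five-membered ring of N3, N7, N4, C8 and C6. Two bonds are new there: N3-C6 and N4-C8. C6-C8 drops to a single bond, N3-N7 drops to a single bond, and the formal charges are gone. The one group that is changed stands on C8. In the acetyl member the other group on C8 is an acetyl group, attached through its carbonyl carbon; in the methyl member it is a methyl group. On each side it stands directly on an atom whose bonds change: on the left-hand side on the alkene carbon C8, on the right-hand side on the ring carbon C8, which holds the new bond to N4.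

At neither level is a structure relaxed again: reactants and products stand as optimised at B3LYP-D3(BJ)/def2-SVP; two reaction energies within 1.0 kcal/mol of each other are too close to call; otherwise the more negative one is named as the lower; gas phase and electronic energy are common to the four reaction energies; a reaction energy is, for both members, the difference between the separate, relaxed molecules of the two sides, left-hand side subtracted from right-hand side.

The acetyl member has a reaction energy of -30.0 kcal/mol at B3LYP-D3(BJ)/def2-SVP, the methyl member one of -31.8 kcal/mol; the difference comes to 1.8 kcal/mol, and the lower value belongs to the methyl member.

At ωB97M-V/def2-TZVP the reaction energy of the acetyl member is -32.5 kcal/mol and that of the methyl member -35.1 kcal/mol: a difference of 2.6 kcal/mol, and the methyl member lies lower.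

Subtracting the acetyl member's reaction energy from the methyl member's gives the energy of a formal exchange: the methyl member's reaction forwards, the acetyl member's backwards.

The acetyl member's reaction energy shifts by -2.5 kcal/mol between B3LYP-D3(BJ)/def2-SVP and ωB97M-V/def2-TZVP; the methyl member's shifts by -3.3 kcal/mol; that takes the difference from -1.8 kcal/mol to -2.6 kcal/mol: a change of 0.8 kcal/mol.

From 505 reactions of this class 490 pairs were formed and counted: signs aside, the median is 2.9 kcal/mol for a reaction energy's shift and 0.4 kcal/mol for a difference's change, and 0.9 kcal/mol bounds the change in eight pairs out of ten; for the 350 pairs that can be ranked at B3LYP-D3(BJ)/def2-SVP, the ranking at ωB97M-V/def2-TZVP is the same in 297, reversed in 3 and too close to call in 50; this pair is part of that count.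

On a further pair from this class, the difference at ωB97M-V/def2-TZVP can be put equal to the one at B3LYP-D3(BJ)/def2-SVP, a rule that is off by 0.9 kcal/mol or less eight times out of ten; in 297 of the 350 ranked pairs the lower member stays the same; one reaction energy alone shifts by 2.9 kcal/mol in the median, at least double the 0.4 kcal/mol of a difference; agreement between the two settings is counted; the accuracy of either level is a separate matter.

Carried over unchanged, this pair's difference would be off by 0.8 kcal/mol, within the 0.9 kcal/mol allowed; the ranking is the same both times: the methyl member lies lower at B3LYP-D3(BJ)/def2-SVP and at ωB97M-V/def2-TZVP.

How often such an estimate holds was counted on some computed cases of the class; for further cases it may hold less often.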